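Look first at which groups sit on the reacting atoms in `COC[NH2+:8][BH3-:7].C[C:4](CC(F)F)=[O:1]>>COC[NH:8][BH2:7].C[C@H:4](CC(F)F)[OH:1]`. N8 carries the methoxymethyl group and two hydrogens, H8 among them, and it bears the formal positive charge. B7, bonded to N8, carries three hydrogens, H7 among them, and it bears the formal negative charge. C4 is the carbonyl carbon, double-bonded to O1. It also carries a methyl group and a methylene that leads on to a difluoromethyl end.

As drawn, from left to right, this step is a transfer of two hydrogens from an amine borane to a carbonyl group.

The bonds H8-O1 and H7-C4 form, while H8-N8 and B7-H7 break, and C4-O1 drops to a single bond. On the right, N8 and B7 are still bonded to each other.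

The forecaster pictured both hydrogens moving through one cyclic arrangement, with no charged intermediate. The forecaster judged that the effects of the methoxymethyl group on H8 and H7 would roughly offset. The forecaster reasoned that the fluorines would pull electron density away from C4, so the barrier should be a little lower than for a plain dialkyl ketone. The forecaster expected a downhill step, since a carbon-oxygen double bond would give way to a single bond plus an oxygen-hydrogen bond and a carbon-hydrogen bond. The electron-poor ketone should add further driving force.

From here on, energies are given in electronic energy at ωB97M-V/def2-TZVP//B3LYP-D3(BJ)/def2-SVP in the gas phase and a barrier is counted from the separated molecules, unless something else is named. The calculation finds a barrier of 5.2 kcal/mol at ωB97M-V/def2-TZVP//B3LYP-D3(BJ)/def2-SVP in the gas phase, in electronic energy, above the separated molecules for the saddle point. As for the height of this saddle point, the blind forecast of 21.0 kcal/mol for the barrier in electronic energy above the separated molecules at ωB97M-V/def2-TZVP//B3LYP-D3(BJ)/def2-SVP in the gas phase was 15.8 kcal/mol too high.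

Next comes a barrier of 5.4 kcal/mol at ωB97M-V/def2-TZVP//B3LYP-D3(BJ)/def2-SVP in the gas phase, in electronic energy with zero-point energy, above the separated molecules. Enthalpy gives a barrier of 4.3 kcal/mol at ωB97M-V/def2-TZVP//B3LYP-D3(BJ)/def2-SVP in the gas phase, in enthalpy, above the separated molecules. Going on to free energy brings in a barrier of 19.4 kcal/mol at ωB97M-V/def2-TZVP//B3LYP-D3(BJ)/def2-SVP in the gas phase, in free energy (harmonic, 1 atm), above the separated molecules. At B3LYP-D3(BJ)/def2-SVP in the gas phase, free energy (harmonic, 1 atm) in place of electronic energy raises the barrier, counted from the separated molecules, by 14.2 kcal/mol. Handling the low modes after Grimme gives a barrier of 19.6 kcal/mol at ωB97M-V/def2-TZVP//B3LYP-D3(BJ)/def2-SVP in the gas phase, in free energy (low modes after Grimme, 1 atm), above the separated molecules.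

A standard state for a dissolved species is the reference concentration at which its free energy is quoted, a fixed amount per volume in place of a fixed gas pressure. With that reference, the harmonic treatment arrives at a barrier of 17.5 kcal/mol at ωB97M-V/def2-TZVP//B3LYP-D3(BJ)/def2-SVP in the gas phase, in free energy (harmonic, 1 M), above the separated molecules. The Grimme treatment of the low modes then gives a barrier of 17.7 kcal/mol at ωB97M-V/def2-TZVP//B3LYP-D3(BJ)/def2-SVP in the gas phase, in free energy (low modes after Grimme, 1 M), above the separated molecules.

Where does the step lead? The step has a reaction energy of -18.5 kcal/mol at ωB97M-V/def2-TZVP//B3LYP-D3(BJ)/def2-SVP in the gas phase, in electronic energy, between the minima at the two ends of the path. It also has a reaction energy of -19.5 kcal/mol at B3LYP-D3(BJ)/def2-SVP in the gas phase, in electronic energy, between the minima at the two ends of the path. The same step carries a reaction energy of -21.0 kcal/mol at ωB97M-V/def2-TZVP//B3LYP-D3(BJ)/def2-SVP in the gas phase, in electronic energy, between the separate, relaxed molecules of the two sides. The blind forecast of -20.0 kcal/mol for the reaction energy in electronic energy between the separate, relaxed molecules of the two sides at ωB97M-V/def2-TZVP//B3LYP-D3(BJ)/def2-SVP in the gas phase was 1.0 kcal/mol too high, which counts as a hit.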